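Which groups sit at the reacting atoms of `C[C:3](=[CH2:8])[N-:2][N+:6]#[C:7]CC#N>>C[C:3]1=[N:2][N:6]=[C:7](CC#N)[CH2:8]1`? On the left, C3 bears a methyl group and is double-bonded to the methylene carbon C8, while C7 bears a cyanomethyl group.

The step drawn here, read from left to right, is a 1,5-electrocyclisation of an N-vinyl nitrile imine.

What is each molecule? The reactant is an open chain of C8, C3, N2, N6 and C7, with a formal negative charge on N2, a formal positive charge on N6 and a triple bond between N6 and C7. The product is an uncharged five-membered ring of those five atoms, in which C8 stands as a methylene carbon between C3, with its methyl group, and C7, with its cyanomethyl group.

Which bonds change? C7-C8 forms, joining the two ends of the chain; it is the one new bond, and no bond is broken. N2-C3 rises to a double bond. C3-C8 drops to a single bond. C7-N6 drops from a triple to a double bond.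

One set of geometries, optimised at B3LYP-D3(BJ)/def2-SVP, serves both levels; the comparison is of electronic energies in the gas phase; by reaction energy is meant the difference between the reactant and the product, each at its lowest located minimum. For this step the calculation gives a reaction energy of -50.0 kcal/mol at M06-2X/def2-TZVP and of -55.1 kcal/mol at ωB97M-V/def2-TZVP: a shift of -5.1 kcal/mol. Among the 133 steps counted for this class, the same change of level shifts the reaction energy by -5.8 kcal/mol in the median, by -6.5 kcal/mol to -5.1 kcal/mol in eight of ten; this step, one of those counted, lies at the upper end of that span. For a further step of this class, its reaction energy at M06-2X/def2-TZVP less 5.8 kcal/mol stands for the one at ωB97M-V/def2-TZVP, usually to within 0.7 kcal/mol (how far that span reaches from its median); what the margin covers is the shift's spread among the counted steps, not the error of either level. Applied to this step, the rule turns -50.0 kcal/mol into -55.8 kcal/mol (less 5.8 kcal/mol), where ωB97M-V/def2-TZVP gives -55.1 kcal/mol; the two values lie 0.7 kcal/mol apart, inside the margin.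

How often such an estimate holds was counted on some computed cases of the class; for further cases it may hold less often.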